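`Fc1ccc([N:5]=[N+:8]=[N-:2])cc1.c1cc(C[C:6]#[CH:9])co1`

On the azide side a fluorophenyl ring is bonded to N5, and on the alkyne side a methylene group links C6 to a furan ring, while C9 bears hydrogen: `Fc1ccc([N:5]=[N+:8]=[N-:2])cc1.c1cc(C[C:6]#[CH:9])co1>>Fc1ccc(-[n:5]2[n:8][n:2][cH:9][c:6]2Cc2ccoc2)cc1`. As drawn, from left to right, this step is a 1,3-dipolar cycloaddition of an azide to an alkyne. Two bonds must form, N5-C6 and N2-C9.

What could one ask of the structures alone? The forecaster reasoned that neither partner was strongly activated. It reasoned that the furyl group stood one saturated carbon away from the triple bond and would act as a spectator. The forecaster judged the effect of the fluorophenyl ring on the azide to be small. It expected no help for the barrier from either group. A small extra price should be paid for bringing the aryl group on N5 next to the furylmethyl group on C6. The forecaster expected a strongly favourable reaction energy. It argued that two pi bonds would give way to two new ring bonds and that the azide would give up its high-energy cumulated arrangement. It expected those neighbouring groups to temper this slightly.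

Before any number can mean anything, its terms must be fixed. The setting, unless another is named: electronic energy, ωB97M-V/def2-TZVP//B3LYP-D3(BJ)/def2-SVP, the gas phase, with a barrier measured from the separated molecules. How high is the saddle point, then? The calculation assigns it an 18.2 kcal/mol barrier in electronic energy above the separated molecules at ωB97M-V/def2-TZVP//B3LYP-D3(BJ)/def2-SVP in the gas phase. On that height, the blind forecast of 25.5 kcal/mol for the barrier in electronic energy above the separated molecules at ωB97M-V/def2-TZVP//B3LYP-D3(BJ)/def2-SVP in the gas phase was 7.3 kcal/mol too high.

Is this the only number that deserves the name? Zero-point energy comes next, and with it the calculation has an 18.9 kcal/mol barrier in electronic energy with zero-point energy above the separated molecules at ωB97M-V/def2-TZVP//B3LYP-D3(BJ)/def2-SVP in the gas phase. The enthalpy of activation is the heat content of the saddle point minus that of the starting molecules, with vibrations and thermal motion included, at constant pressure. Enthalpy brings an 18.5 kcal/mol barrier in enthalpy above the separated molecules at ωB97M-V/def2-TZVP//B3LYP-D3(BJ)/def2-SVP in the gas phase. What about free energy? The harmonic treatment brings a 32.2 kcal/mol barrier in free energy (harmonic, 1 atm) above the separated molecules at ωB97M-V/def2-TZVP//B3LYP-D3(BJ)/def2-SVP in the gas phase. Treating the low modes after Grimme gives a 33.3 kcal/mol barrier in free energy (low modes after Grimme, 1 atm) above the separated molecules at ωB97M-V/def2-TZVP//B3LYP-D3(BJ)/def2-SVP in the gas phase. A change of standard state then gives a 31.4 kcal/mol barrier in free energy (low modes after Grimme, 1 M) above the separated molecules at ωB97M-V/def2-TZVP//B3LYP-D3(BJ)/def2-SVP in the gas phase.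

From where should the count start? So far it has started from the separated molecules. The complex offers another zero, and from it the calculation reports a 25.7 kcal/mol barrier in electronic energy above the complex of the two partners at ωB97M-V/def2-TZVP//B3LYP-D3(BJ)/def2-SVP in the gas phase. How far apart do the two zeros lie? Counted from the complex of the two partners the barrier in electronic energy at B3LYP-D3(BJ)/def2-SVP in the gas phase is 9.3 kcal/mol higher than counted from the separated molecules. The depth of the complex is no sharp number here: in a double-zeta basis close partners borrow each other's basis functions, and that lowers both the complex and the transition state by a few kcal/mol against the separated molecules.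

Where does the step lead? The path ends with a reaction energy that comes to -62.1 kcal/mol in electronic energy between the minima at the two ends of the path at B3LYP-D3(BJ)/def2-SVP in the gas phase. Its counterpart is a reaction energy that comes to -64.6 kcal/mol in electronic energy between the minima at the two ends of the path at ωB97M-V/def2-TZVP//B3LYP-D3(BJ)/def2-SVP in the gas phase. The separate molecules give a reaction energy that comes to -72.9 kcal/mol in electronic energy between the separate, relaxed molecules of the two sides at ωB97M-V/def2-TZVP//B3LYP-D3(BJ)/def2-SVP in the gas phase. The blind forecast of -60.0 kcal/mol for the reaction energy in electronic energy between the separate, relaxed molecules of the two sides at ωB97M-V/def2-TZVP//B3LYP-D3(BJ)/def2-SVP in the gas phase was 12.9 kcal/mol too high.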